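Which bonds change in the step `C#C/[CH:2]=[CH:6]/[CH:5]=[CH:8]\[CH:4]=[CH2:9]>>C#C[C@H:2]1[CH:6]=[CH:5][CH:8]=[CH:4][CH2:9]1`, and what barrier belongs to it? The step drawn here, read from left to right, is a 6 pi electrocyclic ring closure.

The one bond to be made is C2-C9, and it joins the two ends of the six-carbon chain. C2-C6, C5-C8 and C4-C9, the three double bonds of the reactant, each drop to a single bond. C6-C5 and C8-C4, the two single bonds between them, each rise to a double bond. No bond between two atoms of the chain breaks outright, and no hydrogen changes its place.

The reactant is an open-chain conjugated triene that carries an ethynyl group, and its chain runs C2, C6, C5, C8, C4, C9. C2 bears one hydrogen and the ethynyl group. C9 is a methylene end with two hydrogens. C6, C5, C8 and C4 each bear one hydrogen and no other substituent. As drawn, the ethynyl group and C5 stand trans across C2-C6, and C6 and C4 stand cis across C5-C8. The ethynyl group stands outside the six reacting atoms, and it keeps its triple bond and its terminal hydrogen in both structures.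

The product is a cyclohexadiene, and what is new in it is a six-membered ring of carbon atoms, closed by C2-C9. C2 is now a saturated stereocentre, drawn as one enantiomer, and it bears a hydrogen, the ethynyl group, and C6 and C9 as ring neighbours. C9 is now a ring methylene bonded to C4 and C2.

Counted from the reactant at its lowest located minimum; in this class one molecule passes through the saddle point; all at B3LYP-D3(BJ)/def2-SVP, geometries and harmonic frequencies too, as an ideal gas at 298.15 K and 1 atm. From electronic to Gibbs free energy a barrier adds three changes: zero-point energy, thermal enthalpy, and entropy times minus the temperature. The barrier goes from 29.4 kcal/mol in electronic energy to 30.0 kcal/mol in free energy: by +0.6 kcal/mol. By itself the entropy term is +1.5 kcal/mol: on one molecule's way to the saddle point, translation and nearly all rotation stay as they were. 173 reactions of the class are counted: their median correction is +0.8 kcal/mol, and four of five run from 0.0 kcal/mol to +1.3 kcal/mol; here it lies inside that range. For a further reaction of the class: its electronic barrier plus 0.8 kcal/mol, margin 0.8 kcal/mol: enough in at least four of five counted reactions. This reaction's own sum, 30.2 kcal/mol, misses the computed 30.0 kcal/mol by 0.2 kcal/mol: inside the margin.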